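`CC(=O)[C:4](/[CH:1]=[N:9]/C)=[CH:6]/[O:8][C:7](C)=O`

An acetyl group sits on O8 of the reactant `CC(=O)[C:4](/[CH:1]=[N:9]/C)=[CH:6]/[O:8][C:7](C)=O`, a methyl group on N9, and a further acetyl group on C4; the product is `CC(=O)/[C:4](=[CH:1]/[N:9](C)[C:7](C)=O)[CH:6]=[O:8]`. As drawn, from left to right, this step is a 1,5-shift of an acyl group from oxygen to nitrogen. The reactant is an enol ester and an imine in one molecule, and the product, its isomer, is an enamide that carries a formyl group. No formal charge and no ring is drawn on either side. In the reactant the atoms N9, C1, C4, C6 and O8 make up an open chain, with the acetyl carbon C7 attached at the oxygen end. C4 is the middle atom of that chain; C1 and C6 each bear one hydrogen, and C4 bears none. N9 begins as an imine nitrogen with two neighbours. On the product side it has three neighbours and is the nitrogen of an amide, and it bears no hydrogen on either side. N9-C7 is the new bond. O8-C7 breaks, and O8 ends as the aldehyde oxygen, with C6 as its one neighbour. Along the chain, N9-C1 drops to a single bond, C1-C4 rises to a double bond, C4-C6 drops to a single bond and C6-O8 rises to a double bond. The class is one in which one molecule becomes another; energies, geometries and harmonic frequencies alike come from B3LYP-D3(BJ)/def2-SVP, gas phase; a reaction energy here is the product side's energy less the reactant side's, taken between the reactant and the product, each at its lowest located minimum; free energies are for ideal gases at 298.15 K, each species at 1 atm. A correction of +2.0 kcal/mol leads from this step's reaction energy of -10.9 kcal/mol in electronic energy to -8.9 kcal/mol in free energy. +1.0 kcal/mol is the entropy term by itself: with the count of molecules unchanged, translation carries over and rotation nearly so; the remaining +1.0 kcal/mol of the correction comes from zero-point energy and thermal enthalpy. Over 14,077 computed steps of every class in which one molecule becomes another (up to 26 non-hydrogen atoms), around a median of 0.0 kcal/mol, four in five of the corrections lie from -1.7 kcal/mol to +2.8 kcal/mol; for a step whose class is not counted, that gives: the electronic reaction energy as it stands, margin 2.8 kcal/mol. The 156 steps counted for this class have their median correction at +1.4 kcal/mol, and four in five of the corrections lie between +0.5 kcal/mol and +2.4 kcal/mol; the step told here stands inside that range. To estimate the reaction energy in free energy of a further step of this class, add 1.4 kcal/mol to its electronic reaction energy and allow 1.0 kcal/mol, that range's farthest reach from its median; neither margin says how accurate a reaction energy is at this level: each measures the spread of the correction. Worked on this step, the rule by the count of molecules keeps -10.9 kcal/mol; computed: -8.9 kcal/mol; 2.0 kcal/mol apart, inside the count's margin of 2.8 kcal/mol. The class's rule yields -10.9 kcal/mol plus 1.4 kcal/mol, that is -9.5 kcal/mol, and leaves 0.6 kcal/mol to the computed -8.9 kcal/mol: inside the class's margin of 1.0 kcal/mol; the nearer estimate is the class's.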